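`C/[N+:6]([CH2-:1])=[CH:7]/c1ccccc1.[CH:8]#[CH:2]`

Notes to self. Phenyl and one hydrogen on C7, two hydrogens on C1, a methyl group on N6 between them, and one hydrogen on each of C2 and C8: those are the groups at the reacting atoms in `C/[N+:6]([CH2-:1])=[CH:7]/c1ccccc1.[CH:8]#[CH:2]>>C[N:6]1[CH2:1][CH:2]=[CH:8][C@H:7]1c1ccccc1`. As drawn, from left to right, this step is a 1,3-dipolar cycloaddition of an azomethine ylide to an alkyne.

The left side has two molecules. The ylide `[CH2-:1]/[N+:6](C)=[CH:7]\c1ccccc1` is a chain of three atoms, C1, N6 and C7, with the formal negative charge on C1, the formal positive charge on N6, and a double bond drawn between N6 and C7. The alkyne `[CH:8]#[CH:2]` is acetylene, two carbons joined by the triple bond C8-C2. The right side has one molecule, `C[N:6]1[CH2:1][CH:2]=[CH:8][C@H:7]1c1ccccc1`, a five-membered ring running N6, C1, C2, C8, C7 and back to N6, with no formal charges. Two bonds are new there: C7-C8 forms and C1-C2 forms. No bond is lost outright. C7-N6 drops to a single bond, and C8-C2 drops to a double bond, the one double bond of the ring. C7 now holds four different partners, N6, C8, the phenyl ring and hydrogen, and the product is drawn as one configuration at that carbon.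

By reaction energy is meant the difference between the separate, relaxed molecules of the two sides; the comparison is of electronic energies in the gas phase; the geometries come from B3LYP-D3(BJ)/def2-SVP and stay the same at both levels. This step's reaction energy is -80.5 kcal/mol at M06-2X/def2-TZVP and -86.2 kcal/mol at ωB97M-V/def2-TZVP: a shift of -5.7 kcal/mol. Over 482 counted steps of this class, the shift has its median at -5.5 kcal/mol; -6.7 kcal/mol to -4.3 kcal/mol holds eight of ten; this step is among those counted and lies inside that span. For a further step of this class, the reaction energy at ωB97M-V/def2-TZVP is estimated as the one at M06-2X/def2-TZVP less 5.5 kcal/mol, with a margin of 1.2 kcal/mol (how far that span reaches from its median); what the margin covers is the shift's spread among the counted steps, not the error of either level. For this step the rule yields -80.5 kcal/mol less 5.5 kcal/mol, that is -86.0 kcal/mol; the calculation at ωB97M-V/def2-TZVP has -86.2 kcal/mol, a gap of 0.2 kcal/mol, inside the margin.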